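`c1cc([C+]([CH:5]=[CH2:6])[CH:9]=[CH2:7])co1>>c1cc(C2=[CH:9][CH2:7][CH2:6][CH+:5]2)co1`

`c1coc([C+]([CH:5]=[CH2:6])[CH:9]=[CH2:7])c1>>c1coc(C2=[CH:9][CH2:7][CH2:6][CH+:5]2)c1`

The two reactions shown share their class: either one, taken from left to right as drawn, is a 4 pi electrocyclic ring closure of a pentadienyl cation.

Each drawing has one new carbon-carbon single bond between its two sides: C6-C7 forms, in the 3-furyl member and in the 2-furyl member. The left-hand side is an open-chain cation. Its central carbon bears the positive charge and carries three groups: a vinyl arm made of C5 and C6, a second vinyl arm made of C9 and C7, and a furan ring. The right-hand side is a cation with a carbon ring of five atoms, and the furan ring hangs from that ring. C6-C5 drops to a single bond, and C9-C7 drops to a single bond. The positive charge is drawn on C5 on the right-hand side. The bond from C9 to the furan-bearing carbon is single on the left-hand side and double on the right-hand side. The one thing changed from member to member is how the furan ring is attached: the 3-furyl member joins through a ring carbon with one carbon between it and the oxygen, the 2-furyl member through the ring carbon bonded to the oxygen. On each side, that attachment is to the furan-bearing carbon, an atom whose own bonds change, and this carbon is bonded to both C5 and C9. C6 and C7 lie further off.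

One definition serves both members: right-hand side less left-hand side, taken between the reactant and the product, each at its lowest located minimum; in the solvent model no structure is relaxed again: reactants and products stand as optimised in the gas phase; the four reaction energies are electronic energies, computed at B3LYP-D3(BJ)/def2-SVP; lower means more negative or less positive, and a lower member is named only where the two differ by more than 1.0 kcal/mol.

The 3-furyl member has a reaction energy of -7.4 kcal/mol in the gas phase, the 2-furyl member one of -2.9 kcal/mol: a difference of 4.5 kcal/mol, and the 3-furyl member lies lower.

In a conductor-like polarizable continuum model of toluene the 3-furyl member shows a reaction energy of -10.3 kcal/mol, the 2-furyl member one of -5.6 kcal/mol: the 3-furyl member is lower in reaction energy by 4.7 kcal/mol.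

Subtracting the 3-furyl member's reaction energy from the 2-furyl member's gives the energy of a formal exchange: the 2-furyl member's reaction forwards, the 3-furyl member's backwards.

Putting the conductor-like model of toluene in place of the gas phase shifts the 3-furyl member's reaction energy by -2.9 kcal/mol and the 2-furyl member's by -2.7 kcal/mol; that takes the difference from +4.5 kcal/mol to +4.7 kcal/mol: a change of 0.2 kcal/mol.

The count for this class covers 46 pairs built from 33 reactions: the median sizes are 2.6 kcal/mol for the shift of a reaction energy and 1.1 kcal/mol for the change of a difference; in eight pairs out of ten the change stays at 2.0 kcal/mol or less; 44 pairs can be ranked in the gas phase, and in the conductor-like model of toluene the ranking is unchanged in 43, reversed in none and lost, as too close, in 1; the pairs counted for the class include this pair.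

On a further pair from this class, take the difference as it stands in the gas phase and use that value in the conductor-like model of toluene: eight pairs out of ten stay within 2.0 kcal/mol; of the 44 ranked pairs the ranking survives in 43; single reaction energies are shifted at least twice as much, 2.6 kcal/mol against 1.1 kcal/mol in the median; what is measured is the change of medium, not the error of the continuum model.

This pair's own difference changes by 0.2 kcal/mol between the two settings, within the rule's 2.0 kcal/mol; the 3-furyl member stays the lower member, in the gas phase and in the conductor-like model of toluene.

How often such an estimate holds was counted on some computed cases of the class; for further cases it may hold less often.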